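`O=[C:4]=[CH:6]Br.FC(F)(F)c1cccc([CH:1]=[O:2])c1>>O=[C:4]1[C@H:6](Br)[C@@H:1](c2cccc(C(F)(F)F)c2)[O:2]1`

`O=[C:4]=[CH:6]Br.C1CC([CH:1]=[O:2])C1>>O=[C:4]1[C@@H:6](Br)[C@H:1](C2CCC2)[O:2]1`

The two reactions shown share their class: either one, taken from left to right as drawn, is a [2+2] cycloaddition of a ketene with a carbonyl compound to a beta-lactone.

Both reactions use the same ketene on the left-hand side, `O=[C:4]=[CH:6]Br`. Its C4 carries the ketene oxygen and is double-bonded to C6, and C6 carries the bromine and one hydrogen. The partner on the left is an aldehyde, with C1 as the carbonyl carbon and O2 as the carbonyl oxygen: `FC(F)(F)c1cccc([CH:1]=[O:2])c1` in the 3-(trifluoromethyl)phenyl member and `C1CC([CH:1]=[O:2])C1` in the cyclobutyl member.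

On the right-hand side of each reaction the two molecules have become one, with a four-membered ring: `O=[C:4]1[O:2][C@H:1](c2cccc(C(F)(F)F)c2)[C@H:6]1Br` in the 3-(trifluoromethyl)phenyl member and `O=[C:4]1[O:2][C@@H:1](C2CCC2)[C@@H:6]1Br` in the cyclobutyl member. Its ring atoms are C1, O2, C4 and C6. C6-C1 forms as a new bond, and C4-O2 forms as a new bond. C6-C4 drops to a single bond, and C1-O2 drops to a single bond. No pair of atoms bonded on the left is left unbonded on the right. C1 and C6 are stereocentres on the right-hand side, each drawn with a defined configuration.

The one group that is changed is the group on C1: a 3-(trifluoromethyl)phenyl ring in one member, a cyclobutyl ring in the other. On both sides it sits directly on C1, an atom whose bonds change. On the left, that is the aldehyde carbon; on the right, it is the ring carbon bonded to O2 and C6. In the 3-(trifluoromethyl)phenyl member, the trifluoromethyl group stands further off, with one ring carbon between its own carbon and the carbon attached to C1.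

The level B3LYP-D3(BJ)/def2-SVP and electronic energy are common to the four reaction energies; structures are not part of the comparison: reactants and products are the gas-phase ones in both media; which member has the lower, that is the more negative, reaction energy is said only for differences above 1.0 kcal/mol; for both members the reaction energy is taken between the separate, relaxed molecules of the two sides, right-hand side less left-hand side.

In the gas phase the 3-(trifluoromethyl)phenyl member shows a reaction energy of -31.7 kcal/mol, the cyclobutyl member one of -37.7 kcal/mol; the difference comes to 6.0 kcal/mol, and the lower value belongs to the cyclobutyl member.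

Taken in a conductor-like polarizable continuum model of acetonitrile, the reaction energy is -32.0 kcal/mol in the 3-(trifluoromethyl)phenyl member's case and -37.7 kcal/mol in the cyclobutyl member's: the cyclobutyl member is lower in reaction energy by 5.7 kcal/mol.

Run the cyclobutyl member's reaction forwards and the 3-(trifluoromethyl)phenyl member's backwards, on paper: the energy of that exchange is the cyclobutyl member's reaction energy less the 3-(trifluoromethyl)phenyl member's.

The 3-(trifluoromethyl)phenyl member's reaction energy shifts by -0.3 kcal/mol between the gas phase and the conductor-like model of acetonitrile; the cyclobutyl member's shifts by 0.0 kcal/mol; the difference between the two changes by 0.3 kcal/mol, from -6.0 kcal/mol to -5.7 kcal/mol.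

From 357 reactions of this class 461 pairs were formed and counted: a reaction energy shifts by 0.5 kcal/mol in the median, a difference by 0.3 kcal/mol (sizes only); eight in ten differences change by 0.8 kcal/mol at most; 393 pairs can be ranked in the gas phase, and in the conductor-like model of acetonitrile the ranking is unchanged in 383, reversed in none and lost, as too close, in 10; this pair is part of that count.

Given a further pair from this class, the difference in the gas phase serves as the estimate in the conductor-like model of acetonitrile, to within 0.8 kcal/mol eight times out of ten; the ranking is kept in 383 of 393 ranked pairs; one reaction energy alone shifts by 0.5 kcal/mol in the median, more than the 0.3 kcal/mol of a difference but short of double; what is measured is the change of medium, not the error of the continuum model.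

Held against that rule, this pair's difference changes by 0.3 kcal/mol, within the rule's 0.8 kcal/mol; in the gas phase as in the conductor-like model of acetonitrile, the lower reaction energy belongs to the cyclobutyl member.

How often such an estimate holds was counted on some computed cases of the class; for further cases it may hold less often.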